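Which atom attacks which, and what leaves? That was the forecaster's first thought on seeing the structures.

The structures: `C(F)(F)(F)c1cc(ccc1)-c1nnc(C(OCC)=O)[c:8]([O-:2])n1.[CH3:4][Cl:7]>>c1(-c2n[c:8]([O:2][CH3:4])c(nn2)C(=O)OCC)cccc(c1)C(F)(F)F.[Cl-:7]`.

The change drawn is an SN2 attack on an alkyl halide by an aryloxide.

In the reactants O2 sits on C8 and bears the negative charge, while C4 is the methyl carbon bonded to Cl7. The ring holding C8 is six-membered with three nitrogens, the ester group sits on the ring carbon next to C8, and the aryl ring with the trifluoromethyl group sits on the carbon between two ring nitrogens. O2-C4 forms and C4-Cl7 breaks.

The forecaster reasoned that O2 was a poor nucleophile. It thought the charge would spread into the electron-poor ring. The adjacent ester group should pull further density away, and the aryl substituent should do the same to a lesser degree. The forecaster concluded that this anion was much more stabilised than a simple phenoxide. Making the new oxygen-methyl bond and releasing a bare chloride was thought to be roughly thermoneutral or somewhat uphill. A delocalised anion should face a higher barrier than a phenoxide-like one. The forecaster inferred a late transition state from the weak nucleophile and the unfavourable energy balance. It expected C4-Cl7 to be substantially stretched from its normal length. It expected O2-C4 to be fairly advanced but longer than a normal ether bond.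

The neural network potential OrbMol v2 produced both geometries and energies.

The scale is gas-phase electronic energy, from the partners' complex, where nothing else is named.

The charges and the Wiberg bond orders were computed with GFN2-xTB.

The calculation returns a barrier that comes to 20.8 kcal/mol, and the blind guess of 26.0 kcal/mol for the barrier ended up 5.2 kcal/mol too high. The path began from one initial conformer.

Now the geometry of the saddle point, which has O2-C4-Cl7 at 177° at the saddle. For the bonds around the methyl carbon and the ring oxygen, the optimised structure shows O2-C4 with a bond order of 0.46 at the saddle, C4-Cl7 with a bond order of 0.40 and C8-O2 with a bond order of 1.40.

Between the two partners, the substrate has given up charge at the saddle point, and the chloromethane has taken up charge at the transition state.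

Now the lengths, beginning with the bond that breaks. On the reactant side the calculation returns C4-Cl7 of length 1.81 Å in the path's first minimum. The saddle point has C4-Cl7 of length 2.37 Å in the transition state, and the forecast of 2.22 Å for C4-Cl7 lay 0.15 Å too short.

Next, the bond that forms. The product side shows an O2-C4 distance of 1.46 Å at the path's product end. At the transition state there is an O2-C4 distance of 1.88 Å at the saddle, and the forecast of 1.92 Å for O2-C4 turned out 0.04 Å too long. The potential was trained to match ωB97M-V with def2-TZVPD.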